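How does the step `C[NH:3][C:7](C)(C)[CH3:5].[CH:4]#[CH:1]>>C[C:7](C)=[CH2:5].C[NH:3][CH:1]=[CH2:4]` run, in what order do its bonds change, and how high is its barrier?

Start with the groups on the reacting atoms. N3 carries a methyl group and a hydrogen, and its third bond goes to C7. C7 carries no hydrogen: besides N3 it bears two methyl groups and C5, a third methyl carbon, and H5 is one of the hydrogens on C5. On the other side, C1 and C4 are the two carbons of the triple bond of `C#C`, and each bears one hydrogen and no other group. Neither reactant has a formal charge.

Comparing the two sides shows what must happen. Two bonds form, H5-C4 and N3-C1. Two bonds break, C5-H5 and C7-N3. C7-C5 rises to a double bond in `[CH2:5]=[C:7](C)C`, and C1-C4 goes from a triple to a double bond in `[CH2:4]=[CH:1][NH:3]C`. N3 thus moves from C7 to C1, and H5 moves from C5 to C4. At the transition state the reacting atoms form a ring of six atoms, which runs N3, C7, C5, H5, C4, C1 and back to N3.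

What would one expect from these structures alone? The forecaster reasoned that this ring would let the whole change pass through a single saddle in one stage. It inferred that no intermediate would be needed. The forecaster reasoned that N3, with its lone pair and its methyl group, would be a reasonable nucleophile toward C1. That attack should pull the ring together. The forecaster expected N3-C1 to lead, with C7-N3 stretching behind it as the hydrogen migrated. The forecaster assumed that an unactivated triple bond would give no electronic push toward a low barrier. It judged that a neutral transfer through one ring would be intrinsically costly. The forecaster argued that the bonds lost should be roughly paid back by the bonds gained. The reaction should then be close to thermoneutral, and the transition state should sit near the middle of the path.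

Two conventions come in here. Barriers are counted from the complex of the two partners; unless something else is named they are given in electronic energy, in the gas phase, at B3LYP-D3(BJ)/def2-SVP. The bond orders are of Wiberg's kind, in the IAO basis and the charges are IAO charges.

Now follow the path from the reactant end. Where do the ring atoms stand on the climb? 26% into the stretch of the path in which the bonds change, the electronic energy at B3LYP-D3(BJ)/def2-SVP in the gas phase stands at 38.0 kcal/mol above the complex of the two partners; H5-C4 is 2.65 Å long (bond order 0.00), N3-C1 is 1.66 Å long (0.66), C5-H5 is 1.09 Å long (0.94), C7-N3 is 1.54 Å long (0.90).

Next comes the sequence, taken bond by bond, with the two bonds at N3 in view. N3-C1 is half changed at 21% of the stretch of the path in which the bonds change, and C7-N3 is half changed at 72% of that stretch. The blind forecast that N3-C1 would change before C7-N3 along the path holds: along the path C7-N3 lags behind N3-C1.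

The two bonds at H5 are the next pair to look at. C5-H5 is half changed at 90% of the stretch of the path in which the bonds change, and H5-C4 is half changed at 92% of that stretch. Along the path C5-H5 and H5-C4 change together. How do these two stand against the bonds at N3? Along the path N3-C1 changes before C5-H5, and along the path H5-C4 lags behind C7-N3.

What shape does the path have as a whole? The blind forecast that the path would run in one stage does not hold: the path runs in two stages through a single transition state, with no minimum between them.

And where on the path does the saddle point stand? The transition state lies at 87% of the stretch of the path in which the bonds change. At the saddle point itself, the bonds can be compared in pairs. N3-C1 is further along than C7-N3 at the transition state, and at the transition state, C7-N3 is further along than C5-H5. At the transition state, C7-N3 is further along than H5-C4. As for the place of this saddle point among the bond changes, the blind forecast that the transition state would be central holds: judged by how far the bond changes have come, the transition state is central.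

How high is it? The calculation finds a barrier in electronic energy above the complex of the two partners at B3LYP-D3(BJ)/def2-SVP in the gas phase that comes to 59.2 kcal/mol. Beside it stands a barrier in electronic energy above the complex of the two partners at ωB97M-V/def2-TZVP//B3LYP-D3(BJ)/def2-SVP in the gas phase that comes to 68.9 kcal/mol. The blind forecast of 55.0 kcal/mol for the barrier in electronic energy above the complex of the two partners at B3LYP-D3(BJ)/def2-SVP in the gas phase came out 4.2 kcal/mol too low.

What stands at the ring atoms past the saddle point, at the last point to look at? 98% into the stretch of the path in which the bonds change, the electronic energy at B3LYP-D3(BJ)/def2-SVP in the gas phase stands at 42.8 kcal/mol above the complex of the two partners; H5-C4 is 1.17 Å long (bond order 0.77), N3-C1 is 1.36 Å long (1.29), C5-H5 is 1.75 Å long (0.12), C7-N3 is 2.43 Å long (0.10). The point at 98% of that stretch is not the path's end: its energy stands 67.6 kcal/mol above the minimum at the product end of the path. The step has a reaction energy of -24.8 kcal/mol in electronic energy between the minima at the two ends of the path at B3LYP-D3(BJ)/def2-SVP in the gas phase. At this level and between these minima, the step is more exothermic than the nearly thermoneutral reaction that the forecaster expected.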